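On the imine side of `[CH3:5][OH:6].CC(C)C/[CH:8]=[N:3]/C>>[CH2:5]=[O:6].CC(C)C[CH2:8][NH:3]C`, C8 carries an isobutyl group and one hydrogen of its own, N3 carries a methyl group, and a double bond joins the two atoms. On the alcohol side, the carbon C5 carries three hydrogens, of which H5 is the one that moves, and the oxygen O6 carries H6 as its one hydrogen. The alcohol is methanol, `CO`, and the imine is `C/N=C/CC(C)C`. The step drawn here, read from left to right, is an uncatalysed transfer of two hydrogens from an alcohol to an imine.

Six atoms across the two molecules change their bonds: H5, H6, C5, O6, C8 and N3. C5 and O6 are neighbours in the alcohol, and C8 and N3 are neighbours in the imine. The hydrogen H5 passes from carbon to carbon: the H5-C5 bond breaks and the H5-C8 bond forms. The hydrogen H6 passes from oxygen to nitrogen: the O6-H6 bond breaks and the H6-N3 bond forms. C5-O6 rises to a double bond, and C8-N3 drops to a single bond. The two unnamed hydrogens stay on C5, the methyl group stays on N3 and the isobutyl group stays on C8. Neither reactant carries a formal charge as drawn, and neither product does. The products are formaldehyde, `[CH2:5]=[O:6]`, in which O6 now bears no hydrogen, and the amine `C[NH:3][CH2:8]CC(C)C`, in which C8 now bears the former H5 and N3 now bears the former H6.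

Counted from the separated molecules: electronic energies, gas phase, geometries from B3LYP-D3(BJ)/def2-SVP throughout. Between B3LYP/def2-SVP and B3LYP-D3(BJ)/def2-SVP this step's barrier moves by -5.7 kcal/mol: from 25.1 kcal/mol to 19.4 kcal/mol. The 92 steps of its class computed alike show -6.3 kcal/mol in the median for that change, eight of ten between -7.8 kcal/mol and -5.1 kcal/mol: this step lies inside that span. What to allow for on a next step of this class computed alike: 1.5 kcal/mol around the barrier at B3LYP/def2-SVP with the class's median added, as in eight of ten or more of these steps. For this step the sum is 18.8 kcal/mol and the barrier at B3LYP-D3(BJ)/def2-SVP 19.4 kcal/mol: 0.6 kcal/mol apart, within the allowance; with nothing added the two barriers lie 5.7 kcal/mol apart; this step is itself among the 92 steps counted. With the geometries unchanged, a better level, ωB97M-V/def2-TZVP, gives this step a barrier of 30.3 kcal/mol.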